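I begin with what stays the same. The gold keeps its carbene. The aryl ring stays whole, and the lactam keeps its hydroxyl on the ring carbon next to the carbonyl. Here is the step: `[Au+:4]<-1(<-[C:3]2N(c3c(cccc3C(C)C)C(C)C)C=CN2c2c(C(C)C)cccc2C(C)C)<-[C:7](#[C:2]1c1cccc(CN2C([C@H](CC2)O)=[O:5])c1[NH2:1])C>>[Au:4](<-[C:3]1N(C=CN1c1c(cccc1C(C)C)C(C)C)c1c(C(C)C)cccc1C(C)C)[C:2]1=[C:7](C)[NH2+:1]c2c1cccc2CN1CC[C@H](O)C1=[O:5]`. Arrows mark atoms through which ligands lend electrons to the metal, and arrows from neighbouring carbons stand for one side-on hold. Behind both energies and geometries stands OrbMol v2, a neural network potential. I read the metal first. In the starting complex Au4 carries a bis(diisopropylphenyl) imidazolylidene carbene. The other partner on Au4 is the alkyne C2-C7. C7 carries methyl and C2 carries the aryl ring. On that ring, amino nitrogen N1 sits on the carbon beside the one carrying C2, with H1a and H1b on it. On the neighbouring ring carbon, a methylene links to the lactam nitrogen, and O5 is the lactam carbonyl oxygen. The step is the attack of an ortho heteroatom on an aryl alkyne bound to gold. By the drawing, C7-N1 forms, and Au4-C7 breaks. The new ring holds N1, C7, C2 and the aryl carbons between them, and Au4 ends on C2 alone. The system is a cation with one charge, taken without a counterion.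

The forecaster was given the structures, the type of step, the method and a remark on the start, but no number. The forecaster took the carbene for a strong donor that made the gold a moderate activator of the alkyne yet held a vinyl-gold product well, and placed its flanking aryl groups away from the reacting edge. It expected the gold to slip towards C2, leaving C7 electrophilic and open to attack. It judged N1 a weak nucleophile, its lone pair tied into the arene, and reasoned that the endo closure demanded a hard bend of the alkyne, though the short tether kept N1 near C7 and cost little reorganisation. The forecaster reasoned that a new carbon-nitrogen sigma bond and a strong gold-vinyl bond were worth the lost alkyne pi bond. Against that it weighed a bare ammonium with its charge concentrated on nitrogen and the arene conjugation gone, and it judged that only O5 was on hand to accept a hydrogen bond from H1a or H1b. From a mildly exothermic step it expected a saddle point near the middle or slightly early.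

Now the calculation. I take the forming bond first. C7-N1 passes from 2.27 Å at the top of the barrier to 1.50 Å in the final form. The guess of 2.00 Å for C7-N1 at the saddle point proved 0.27 Å too short. In the starting form Au4-C7 is 2.24 Å, at the top of the barrier 2.64 Å, in the final form 3.06 Å. The guess of 2.65 Å for Au4-C7 in the transition structure turned out 0.01 Å too long. Then I follow the metal. In the starting form Au4-C2 is 2.28 Å, at the top of the barrier 2.08 Å, in the final form 2.04 Å. The angle Au4-C2-C7 is 73° in the starting form, 102° at the top of the barrier and 129° in the final form. The angle C3-Au4-C2 is 179° at the top of the barrier and 176° in the final form. C2-C7 passes from 1.23 Å in the starting form to 1.26 Å at the top of the barrier and to 1.34 Å in the final form. I turn to the hydrogens on N1. The distance H1a···O5 comes to 2.1 Å at the top of the barrier, against 1.9 Å in the starting form and 3.1 Å in the final form. The distance H1b···O5 goes from 3.5 Å in the starting form to 3.0 Å at the top of the barrier and to 1.7 Å in the final form.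

Now the energies. OrbMol v2 was fitted to ωB97M-V/def2-TZVPD; a small network taught at this level on similar steps corrected the electronic energies. Zero-point energy is left out of the electronic energies. Barriers are counted from the starting minimum, in gas-phase electronic energy, where nothing else is named. I find a saddle point 18.1 kcal/mol above the start in electronic energy. A single starting conformer underlies the barrier. For the barrier in electronic energy the forecast stood at 14.0 kcal/mol, 4.1 kcal/mol too low. I write down 18.3 kcal/mol as the free energy of activation at 298 K and one atmosphere (low modes after Grimme). Thermal terms stem from the potential without the correction. Counted from the start, the final form is 11.3 kcal/mol lower in electronic energy. For the end minus the start in electronic energy the guess came to -6.0 kcal/mol, 5.3 kcal/mol too high. I also get a return barrier of 29.4 kcal/mol in electronic energy. The free energy of the step at 298 K comes to -7.4 kcal/mol.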